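Notes on `C[C:4](=O)[NH:8][CH2:5]C(N)=O>>[H]/[N:8]=[CH:5]/C(N)=O.C[CH:4]=O`. Reading the reactant `C[C:4](=O)[NH:8][CH2:5]C(N)=O` as drawn: C4 is an acetyl carbonyl carbon, carrying a methyl group and an oxygen, and it is bonded to N8. N8 carries one hydrogen and sits between C4 and C5. C5 is a methylene carbon that bears H5 and a primary carboxamide group. The products are `[H]/[N:8]=[CH:5]/C(N)=O` and `C[CH:4]=O`. Comparing the two sides, C4-H5 forms, while C5-H5 breaks and N8-C4 breaks. C5-N8 rises to a double bond. The reacting atoms C4, N8, C5 and H5 form a ring of four atoms at the transition state.

What would one expect from the structures alone? The forecaster pictured a hydrogen with hydride character going to the acyl carbon inside a tight ring with poor orbital overlap, and it expected a very high barrier for that kind of closed-shell step. The forecaster thought the carboxamide group on C5 would do little to help, because positive charge should build up on C5 as the hydrogen leaves. It reasoned that conjugation with the developing imine might help somewhat. For the geometry, the forecaster argued that N8-C4 would have to stretch a great deal before C4 could accept H5. It expected C5-H5 to be stretched by a smaller amount, with the hydrogen caught between its two carbons. The forecaster concluded that the heavy-atom stretch should mean the greater loss of bond order, so that N8-C4 would be further along than C5-H5.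

The energies are electronic energies at B3LYP-D3/TZVP in the gas phase, each side as the set optimised it, each molecule on its own: the energies and the saddle point come from the RGD1 data set, which assigned the saddle point to this reaction with a trained classifier and reports no path followed from it at a DFT level. Ours are the bond orders (Wiberg, IAO basis) and the IAO charges, at B3LYP-D3(BJ)/def2-SVP on the set's geometries.

The optimised saddle point has C4-H5 at 1.34 Å and C5-H5 at 1.41 Å and N8-C4 at 1.96 Å at the transition state. For the amide bond, the forecast of 2.10 Å for N8-C4 is 0.14 Å longer than the calculated value and counts as a hit. On the breaking bond to hydrogen: the forecast of 1.30 Å for C5-H5 is 0.11 Å shorter than the calculated value and counts as a hit. Next question for myself: how far has each bond come in terms of bond order? The Wiberg analysis says that N8-C4 has made 63% of its change in bond order, and C5-H5 has made 60% of its change in bond order. The forming bond gets its own line: C4-H5 has made 49% of its change in bond order. The blind forecast that N8-C4 would be further along than C5-H5 at the transition state does not hold: at the transition state, N8-C4 and C5-H5 are about equally far along. The imine bond shows a C5-N8 bond order of 1.25 at the transition state. As for where the saddle point sits between the two sides, on average the three forming and breaking bonds stand at 57% of their change in bond order, and the transition state is central.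

Now the energies. The calculation finds a barrier above the reactant that comes to 87.7 kcal/mol. The blind forecast of 88.0 kcal/mol for the barrier lies 0.3 kcal/mol over the calculated value and counts as a hit. Setting the two sides against each other leaves a 39.0 kcal/mol reaction energy. For the back reaction there is a reverse barrier of 48.7 kcal/mol above the separate products.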